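`CO/[CH:8]=[CH:7]/[CH:3]=[CH:5]/C.C[CH:1]=[O:9]>>CO[C@@H:8]1[CH:7]=[CH:3][C@H:5](C)[O:9][C@H:1]1C`

`C/[CH:5]=[CH:3]/[CH:7]=[CH:8]/CO.C[CH:1]=[O:9]>>C[C@@H:5]1[CH:3]=[CH:7][C@H:8](CO)[C@@H:1](C)[O:9]1`

Each of the two reactions drawn here, read from left to right, is a hetero-Diels-Alder reaction of a diene with a heterodienophile.

Both reactions start from the same aldehyde, acetaldehyde, with a methyl group on C1 and a double bond C1-O9. Both also use the same four-carbon diene: double bonds C8-C7 and C3-C5, joined through the single bond C7-C3, and a methyl group on C5. The C8 end of the diene pairs with the aldehyde carbon and the C5 end with the aldehyde oxygen. Two bonds form, C8-C1 and C5-O9. Nothing leaves either molecule. C1-O9 drops to a single bond, C8-C7 and C3-C5 drop to single bonds, and C7-C3 rises to a double bond. The one group that changes stands on C8, an atom that takes on one of the new bonds. The methoxy member has a methoxy group there, with its oxygen bonded straight to C8. The hydroxymethyl member has a hydroxymethyl group there, with a methylene carbon bonded to C8 and the hydroxyl oxygen on that carbon. Each product is a six-membered ring of O9, C1, C8, C7, C3 and C5, with C7-C3 as its one double bond, methyl groups on C1 and C5, and the methoxy or hydroxymethyl group on C8.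

Both members' barriers are counted from the separated molecules; a gap is called only where it is larger than 1.0 kcal/mol; the kind of energy and the medium stay the same throughout: electronic energy, in the gas phase; the energies at both levels rest on the geometries optimised at B3LYP-D3(BJ)/def2-SVP. Each member's transition state is the exo one; the endo paths are not compared here.

The barriers at B3LYP/def2-SVP are 31.2 kcal/mol for the methoxy member and 29.5 kcal/mol for the hydroxymethyl member, a gap of 1.7 kcal/mol with the hydroxymethyl member as the lower.

At B3LYP-D3(BJ)/def2-SVP, the methoxy member has a barrier of 23.1 kcal/mol and the hydroxymethyl member one of 21.1 kcal/mol; the gap is 2.0 kcal/mol, and the lower barrier is the hydroxymethyl member's.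

Going from B3LYP/def2-SVP to B3LYP-D3(BJ)/def2-SVP, the barrier of the methoxy member moves by -8.1 kcal/mol, that of the hydroxymethyl member by -8.4 kcal/mol; the gap between the two, counted as the hydroxymethyl member's barrier less the methoxy member's, changes from -1.7 kcal/mol to -2.0 kcal/mol, by 0.3 kcal/mol.

Taking the counted pairs of the class together, 509 pairs of 516 reactions, a barrier's move has a median size of 7.2 kcal/mol, a gap's move one of 0.3 kcal/mol, and eight of ten gaps move by no more than 0.8 kcal/mol; where the gap is called at B3LYP/def2-SVP, in 349 pairs, the order holds at B3LYP-D3(BJ)/def2-SVP in 322, turns in 2 and is too close to call in 25; this pair is one of those counted.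

Where a further pair of the class comes in, the gap at B3LYP-D3(BJ)/def2-SVP is usually found within 0.8 kcal/mol of the gap at B3LYP/def2-SVP; against a gap's 0.3 kcal/mol, a barrier's own median move is 7.2 kcal/mol: twice as much or more; none of these numbers says how accurate either level is.

With 0.3 kcal/mol, the move of this pair's gap lies within the 0.8 kcal/mol that eight of ten keep; and the order stands: the lower barrier is the hydroxymethyl member's at B3LYP/def2-SVP and at B3LYP-D3(BJ)/def2-SVP.

How often such an estimate holds was counted on some computed cases of the class; for further cases it may hold less often.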